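`COC(=O)[N-:7]/[N+:4](C)=[N:6]/C.CS[C:8]#[CH:3]>>COC(=O)[N:7]1[N:4](C)[N:6](C)[CH:3]=[C:8]1SC`

`COC(=O)[N-:7]/[N+:4](C)=[N:6]/C.FC(F)(F)[C:8]#[CH:3]>>COC(=O)[N:7]1[N:4](C)[N:6](C)[CH:3]=[C:8]1C(F)(F)F`

The pair shown is made of two reactions of a single class: from left to right as drawn, a 1,3-dipolar cycloaddition of an azimine to an alkyne each time.

The single change between the two reactions is one group: a methylthio group, bound through sulfur, in the methylthio member, and a trifluoromethyl group, bound through its carbon, in the trifluoromethyl member. The left-hand side of each reaction holds two separate molecules. One is the same azimine in both members, an open chain of the three nitrogens N6, N4 and N7. It carries a methyl group on N6, a methyl group on N4 and a methyl ester group on N7, with a positive formal charge on N4 and a negative formal charge on N7. The other is a terminal alkyne, with a hydrogen on C3 and the varied group on C8.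

The right-hand side of each reaction holds one molecule, with a ring of five atoms: N7, N4, N6, C3 and C8. It has no formal charges. The bonds N6-C3 and N7-C8 form. N6-N4 drops to a single bond. C3-C8 is a triple bond on the left-hand side and a double bond on the right-hand side. No link between two atoms is gone.

On the left-hand side the varied group stands on the alkyne carbon C8. On the right-hand side it stands on the ring carbon C8, between N7 and C3. On both sides it is bound directly to an atom whose bonds change.

Either member's reaction energy is a difference between the separate, relaxed molecules of the two sides: right-hand side less left-hand side; two reaction energies within 1.0 kcal/mol of each other are too close to call; otherwise the more negative one is named as the lower; gas phase and electronic energy are common to the four reaction energies; at neither level is a structure relaxed again: reactants and products stand as optimised at B3LYP-D3(BJ)/def2-SVP.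

Taken at B3LYP-D3(BJ)/def2-SVP, the reaction energy is -64.8 kcal/mol in the methylthio member's case and -68.8 kcal/mol in the trifluoromethyl member's, so that the trifluoromethyl member lies 4.0 kcal/mol lower.

At ωB97M-V/def2-TZVP the reaction energy of the methylthio member is -62.3 kcal/mol and that of the trifluoromethyl member -66.4 kcal/mol: the trifluoromethyl member is lower in reaction energy by 4.1 kcal/mol.

The difference, the trifluoromethyl member's reaction energy less the methylthio member's, is what a formal exchange would cost or give: the trifluoromethyl member's reaction forwards together with the methylthio member's backwards.

As the level changes, the methylthio member's reaction energy shifts by +2.5 kcal/mol, the trifluoromethyl member's by +2.4 kcal/mol; the difference was -4.0 kcal/mol and becomes -4.1 kcal/mol: a change of 0.1 kcal/mol.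

For 570 pairs from 377 reactions of the class, by size, reaction energies shift by 1.6 kcal/mol in the median and differences change by 1.1 kcal/mol; eight in ten differences change by no more than 2.0 kcal/mol; of 447 pairs with a lower member at B3LYP-D3(BJ)/def2-SVP, that member is still the lower at ωB97M-V/def2-TZVP in 417, the other one in 1, and the call is too close in 29; this pair is part of that count.

In the case of one more pair from this class, no correction is applied: the difference at B3LYP-D3(BJ)/def2-SVP is taken over at ωB97M-V/def2-TZVP, and eight times out of ten that misses by 2.0 kcal/mol or less; in 417 of the 447 ranked pairs the lower member stays the same; one reaction energy alone shifts by 1.6 kcal/mol in the median, more than the 1.1 kcal/mol of a difference but short of double; the 2.0 kcal/mol reflects how the differences scatter, not how accurate either level is.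

Carried over unchanged, this pair's difference would be off by 0.1 kcal/mol, within the 2.0 kcal/mol allowed; at B3LYP-D3(BJ)/def2-SVP as at ωB97M-V/def2-TZVP, the lower reaction energy belongs to the trifluoromethyl member.

How often such an estimate holds was counted on some computed cases of the class; for further cases it may hold less often.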